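The groups at the reacting atoms can be read from the drawn reaction: `COC(=O)c1ccc(/[CH:2]=[CH:8]/[O:1][CH2:9][C:7]#[CH:5])cc1>>COC(=O)c1ccc([C@H:2]([CH:5]=[C:7]=[CH2:9])[CH:8]=[O:1])cc1`. As drawn, from left to right, this step is a propargyl Claisen-type [3,3]-sigmatropic rearrangement to an allene. The reactant is an ether with two different carbon groups on O1. On one side of O1 stands a vinyl unit, C8 and C2, joined by a double bond. C8 carries O1 and one hydrogen; C2 carries one hydrogen and a benzene ring, and that ring bears a methyl ester group para to C2. The double bond is drawn trans, with O1 and the benzene ring on opposite sides. On the other side of O1 stands a propargyl unit: C9 is a methylene carbon bonded to O1 and C7, and C7 is joined by a triple bond to C5, which ends the chain and carries one hydrogen. The ester group stands on the ring, away from the reacting atoms, and C2 is the one reacting atom bonded to the ring. Read along the bonds, the reacting atoms make up an open chain of six atoms: C2, C8, O1, C9, C7, C5. A new bond, C2-C5, forms between the two ends of this chain, and O1-C9 breaks in the same step. The other four bonds of the chain change their order: C8-O1 rises to a double bond, C2-C8 drops to a single bond, C9-C7 rises to a double bond, and C7-C5 drops to a double bond. At the saddle point these six atoms form a ring. The product `[CH2:9]=[C:7]=[CH:5][C@H:2]([CH:8]=[O:1])c1ccc(C(=O)OC)cc1` has an aldehyde group at C8 and an allene unit running from C5 through C7 to the methylene end C9. C2 now bears four different groups, namely hydrogen, the benzene ring, C8 and C5, and is drawn with one defined configuration. B3LYP-D3(BJ)/def2-SVP for energies, geometries and harmonic frequencies alike, an ideal gas at 298.15 K and 1 atm; in this class one molecule passes through the saddle point, and barriers count from the reactant at its lowest located minimum. Added here are the changes in zero-point energy and thermal enthalpy and the entropy term, which is minus the temperature times the change in entropy. The barrier goes from 27.1 kcal/mol in electronic energy to 25.9 kcal/mol in free energy: by -1.2 kcal/mol. Over 177 counted reactions of the class: a median of -0.6 kcal/mol, -1.4 kcal/mol to +0.5 kcal/mol for four in five; here it lies inside that range. For a further reaction of the class: its electronic barrier less 0.6 kcal/mol, margin 1.1 kcal/mol: enough in at least four of five counted reactions. 27.1 kcal/mol less 0.6 kcal/mol leaves 26.5 kcal/mol; computed: 25.9 kcal/mol; the gap, 0.6 kcal/mol, lies inside the margin.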